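How far does the barrier of this step move between two kinds of calculation, and what should I allow for on the next step of its kind?

Let us begin with the drawing, and with what sits at each atom that reacts: `CC(=O)/[CH:8]=[N+:2](/C)[O-:5].C[C:7]#[C:6]C1OCCO1>>CC(=O)[C@@H:8]1[N:2](C)[O:5][C:7](C)=[C:6]1C1OCCO1`. The step drawn here, read from left to right, is a 1,3-dipolar cycloaddition of a nitrone to an alkyne.

The nitrone has a carbon-nitrogen double bond, C8-N2. C8 carries one hydrogen and an acetyl group, whose carbonyl carbon is bonded directly to C8. N2 carries a methyl group and O5, and the drawing puts a formal positive charge on N2 and a formal negative charge on O5. The alkyne has its triple bond between C6 and C7. C7 carries a methyl group. C6 carries a five-membered ring of two oxygen atoms and three carbon atoms, attached through the carbon that stands between the two oxygens. Neither end of the triple bond carries a hydrogen.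

Two bonds form. C8-C6 joins the carbon end of the nitrone to the ring-bearing end of the alkyne, and O5-C7 joins the oxygen of the nitrone to the methyl-bearing end. In the same step, C8-N2 drops to a single bond, and C6-C7 is drawn as a double bond in the product. New in the product is a five-membered ring of C8, N2, O5, C7 and C6, which carries no formal charge.

Both barriers are electronic energies in the gas phase, counted from the complex of the two partners, on geometries from B3LYP-D3(BJ)/def2-SVP. From B3LYP-D3(BJ)/def2-SVP to ωB97M-V/def2-TZVP this step's barrier goes from 16.9 kcal/mol to 17.8 kcal/mol: by +0.9 kcal/mol. In its class 55 steps are computed alike, median move +1.8 kcal/mol; eight of ten moves range from +0.7 kcal/mol to +3.2 kcal/mol: this step lies inside that span. For a next step computed alike expect the barrier at ωB97M-V/def2-TZVP within 1.4 kcal/mol of its barrier at B3LYP-D3(BJ)/def2-SVP plus the class's median: eight of ten or more of the counted steps lay inside. By themselves this step's two barriers differ by 0.9 kcal/mol; with the median added the sum reads 18.7 kcal/mol and misses by 0.9 kcal/mol: within the allowance. This step is itself among the 55 steps counted.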